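Take nothing on trust; begin with what the drawing itself can vouch for. The reaction is `Clc1ccc([N:5]=[N+:6]=[N-:9])cc1.c1cc([C:3]#[CH:1])co1>>Clc1ccc(-[n:5]2[n:6][n:9][cH:1][c:3]2-c2ccoc2)cc1`. On the left stands an azide chain of three nitrogens, N5, N6 and N9. N5 carries a benzene ring with a chlorine on the ring carbon opposite, and N9 is the open end of the chain. As drawn, N6 has a formal positive charge and N9 a formal negative one. The partner is a terminal alkyne: C3 carries a furan ring, and C1 carries a hydrogen.

As drawn, from left to right, this step is a 1,3-dipolar cycloaddition of an azide to an alkyne.

Read the right-hand side with care. Two bonds form, N5-C3 and N9-C1. N5 keeps the chlorine-bearing ring and C3 keeps the furan ring, so the two rings end up on neighbouring atoms. C1 keeps its hydrogen. N6 and N9 lie between N5 and C1 in the new ring, and C3-C1 is a ring bond there, drawn triple on the left. That new ring, counted round the drawing, has five atoms. None of this needs a calculation; what the drawing cannot vouch for is the energy, the place of the transition state and the distances on the way.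

Numbers come next, and each needs its terms stated. The level is B3LYP-D3(BJ)/def2-SVP in the gas phase, the energies are given in electronic energy and a barrier is counted from the complex of the two partners, unless something else is named. The bond orders are of Wiberg's kind, in the IAO basis.

How high is the climb from the complex of the two partners to the transition state? The calculation finds a barrier that comes to 21.4 kcal/mol in electronic energy above the complex of the two partners at B3LYP-D3(BJ)/def2-SVP in the gas phase. Beside it stands a barrier that comes to 25.9 kcal/mol in electronic energy above the complex of the two partners at ωB97M-V/def2-TZVP//B3LYP-D3(BJ)/def2-SVP in the gas phase.

Where on the path does that transition state lie? The transition state lies at 27% of the stretch of the path in which the bonds change. And how far have the bond changes come there? Judged by how far the bond changes have come at the transition state, 22% on average (under 40% early, over 60% late), the transition state is early; the per cent of the stretch says where it lies on the way, which is another measure.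

A sceptic asks for distances. The atoms to look at are N5 and C3, and N9 and C1. How far apart do they stand, pair by pair? At 26% of the stretch of the path in which the bonds change, the electronic energy at B3LYP-D3(BJ)/def2-SVP in the gas phase is 21.4 kcal/mol above the complex of the two partners, with N5-C3 at 2.34 Å (bond order 0.20), N9-C1 at 2.08 Å (0.34). Along the path the bonds change in one stage.

Are N5-C3 and N9-C1 bonds yet at a point further along the stretch, and what does the energy say there? At 74% of the stretch of the path in which the bonds change, the electronic energy at B3LYP-D3(BJ)/def2-SVP in the gas phase is 17.4 kcal/mol below the complex of the two partners, with N5-C3 at 1.82 Å (bond order 0.79), N9-C1 at 1.45 Å (1.14).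

At 74% of that stretch the path is not yet at its end: the energy there lies 43.2 kcal/mol above the minimum at the product end of the path. The calculation gives a -60.6 kcal/mol reaction energy in electronic energy between the minima at the two ends of the path at B3LYP-D3(BJ)/def2-SVP in the gas phase.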